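The task is to follow the reaction `CCOC(=O)/[CH:1]=[S+:2]/[O-:7].C[C:8]#[C:4]Br>>CCOC(=O)[C@H:1]1[S:2][O:7][C:8](C)=[C:4]1Br` along its path from the reactant end to the product end, and to state its barrier and the place of its transition state.

C1 carries the ethyl ester group and one hydrogen and is doubly bonded to S2. S2 bears O7, with a formal positive charge drawn on S2 and a formal negative charge on O7. In the alkyne, C8 carries the methyl group, C4 carries the bromine, and a triple bond joins the two carbons. The step drawn here, read from left to right, is a 1,3-dipolar cycloaddition of a sulfine (a thiocarbonyl oxide) to an alkyne. This sulfine has two forms, and this step starts from the one with the larger group on carbon across from the oxygen; its barrier and reaction energy count from that form alone.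

Two new bonds are drawn. C1-C4 forms between the carbon with the ester group and the carbon with the bromine. O7-C8 forms between the oxygen of the sulfine and the carbon with the methyl group. C1-S2 drops to a single bond. C4-C8 is drawn as a double bond in the product, with the bromine on C4 and the methyl group on C8. The product as drawn holds a five-membered ring of C1, S2, O7, C8 and C4, and C1 is a stereocentre in it. S2 takes no new bond to carbon and stays joined to C1 and O7.

The drawing leaves open how high the barrier is and where the transition state stands on the path. The level is B3LYP-D3(BJ)/def2-SVP in the gas phase, the energies are given in electronic energy and a barrier is counted from the complex of the two partners, unless something else is named. By bond order is meant the Wiberg bond order in the IAO basis.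

Take the distances between C1 and C4 and between O7 and C8. 2% of the way along the stretch of the path in which the bonds change, the electronic energy at B3LYP-D3(BJ)/def2-SVP in the gas phase lies 11.8 kcal/mol above the complex of the two partners; C1-C4 measures 2.65 Å (bond order 0.06), O7-C8 measures 2.54 Å (0.06).

How high is the barrier? The calculation gives a 19.8 kcal/mol barrier at B3LYP-D3(BJ)/def2-SVP in the gas phase, in electronic energy, above the complex of the two partners. Beside it stands a 26.8 kcal/mol barrier at ωB97M-V/def2-TZVP//B3LYP-D3(BJ)/def2-SVP in the gas phase, in electronic energy, above the complex of the two partners.

Where does the transition state lie? 35% of the stretch of the path in which the bonds change lies before the transition state. Judged by how far the bond changes have come at the transition state, 28% on average (under 40% early, over 60% late), the transition state is early; the per cent of the stretch says where it lies on the way, which is another measure. The path runs in one stage.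

At the transition state the reacting atoms form a ring of five atoms. The carbonyl group on C1 is s-trans there, with its oxygen on the side of its bond to C1 away from the double bond C1-S2.

Then C1, C4, O7 and C8 come back into view. 97% of the way along the stretch of the path in which the bonds change, the electronic energy at B3LYP-D3(BJ)/def2-SVP in the gas phase lies 37.6 kcal/mol below the complex of the two partners; C1-C4 measures 1.58 Å (bond order 0.96), O7-C8 measures 1.46 Å (0.98).

The point at 97% of that stretch is not the path's end: its energy stands 21.9 kcal/mol above the minimum at the product end of the path. The whole step comes to a -59.5 kcal/mol reaction energy at B3LYP-D3(BJ)/def2-SVP in the gas phase, in electronic energy, between the minima at the two ends of the path. The def2-SVP basis is too small for the bonds of oxidised sulfur. On the same geometries the more reliable ωB97M-V/def2-TZVP gives this step a reaction energy of -52.9 kcal/mol.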